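Look first at what sits on the reacting atoms in the drawing: `N#CC[C:8]#[N+:2][S-:1].CC[C:5](C1CC1)=[O:3]>>CC[C@@:5]1(C2CC2)[C:8](CC#N)=[N:2][S:1][O:3]1`. Partner A is `N#CC[C:8]#[N+:2][S-:1]`, which bears S1, N2 and C8, and partner B is `CC[C:5](=[O:3])C1CC1`, which bears O3 and C5. On partner A, C8 carries a methylene group, and that methylene carries the cyano group. S1 is bound to N2 alone. On partner B, C5 carries an ethyl group and a cyclopropyl ring, and O3 is bound to C5 alone. The step drawn here, read from left to right, is a 1,3-dipolar cycloaddition of a nitrile sulfide to a carbonyl group. This way round is computed here as a rival to the other one; whether partners of these two kinds take it in an experiment is not said here.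

What has to change? Read across the arrow and you find that two bonds form, C8-C5 and S1-O3. C5-O3 drops to a single bond, and C8-N2 is drawn triple on the left and double on the right. So you have some open questions. Does all of this happen in one go, or does the path pass through a stage in between? How far have the new bonds come at the saddle point? Which partner gives electrons, and what does it cost to bend each one into shape?

Take the path first: along the path the bonds change in one stage. What does the saddle point look like? The optimised structure has C8-C5 at 1.98 Å and S1-O3 at 2.43 Å at the transition state. For comparison, the path ends with a C8-C5 distance of 1.54 Å at the product end of the path and an S1-O3 distance of 1.72 Å.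

How far has each bond come? A word on terms: by bond order is meant the Wiberg bond order in the IAO basis, by charge the IAO charge, at B3LYP-D3(BJ)/def2-SVP. The calculation finds a bond order of 0.43 for C8-C5 at the transition state and a bond order of 0.27 for S1-O3. In terms of progress, C8-C5 has covered 46% of the way to its product bond order, and S1-O3 has covered 32% of the way to its product bond order. Where does that leave the transition state on the path? The two forming bonds have made 39% of their change in bond order on average, and the saddle point is early.

Now, who gives electrons? Here partner A has given up 0.18 e of charge at the transition state, and partner B has taken up 0.18 e of charge at the transition state.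

Next you want the energies. Energies are given in electronic energy at ωB97M-V/def2-TZVP//B3LYP-D3(BJ)/def2-SVP in the gas phase, unless something else is named, and a barrier is counted from the separated molecules. How high is the climb? The step costs a 19.2 kcal/mol barrier in electronic energy above the separated molecules at ωB97M-V/def2-TZVP//B3LYP-D3(BJ)/def2-SVP in the gas phase. And what goes into a barrier like this one, once you split it into bending the partners and letting them interact? The 21.7 kcal/mol of electronic energy to distort partner A, the 14.5 kcal/mol of electronic energy to distort partner B and the electronic interaction energy of -21.1 kcal/mol between them add up to the barrier of 15.1 kcal/mol in electronic energy above the separated molecules at B3LYP-D3(BJ)/def2-SVP in the gas phase.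

Where does the step end? You arrive at a reaction energy of -27.7 kcal/mol in electronic energy between the separate, relaxed molecules of the two sides at ωB97M-V/def2-TZVP//B3LYP-D3(BJ)/def2-SVP in the gas phase.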